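Let us start with what the board shows. The diene is `[CH2:4]=[CH:9][C:5](=[CH2:1])Br` in both reactions, with bromine on C5, and C1 and C4 are its two methylene ends. The dienophile is `[CH2:7]=[C:6](F)C(=O)OC` in the fluoro member and `[CH2:7]=[C:6](Br)C(=O)OC` in the bromo member. In each, C6 carries the ester group and a halogen, and C7 is a bare methylene end. Two bonds form, C4-C7 and C1-C6, and the reacting atoms make a ring of six atoms in an endo transition state, with the ester carbonyl s-cis to the dienophile's double bond. The one change is the halogen on C6: fluorine in one member, bromine in the other. It stands directly on an atom that gains a bond, and the ester group shares that atom.

The forecaster reasoned that small and strongly withdrawing fluorine would sharpen the electron demand at the dienophile. The forecaster argued that a carbon bearing fluorine should go from planar to pyramidal with ease. It expected the distortion of the dienophile to cost less with fluorine than with bromine. The forecaster thought that large bromine would pay at C6 as C1 came in. The forecaster concluded that the fluoro member would have the lower barrier, and it guessed a size for the gap.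

The level is ωB97M-V/def2-TZVP//B3LYP-D3(BJ)/def2-SVP in the gas phase and the energies are given in electronic energy, unless something else is named; a barrier is counted from the separated molecules. Now the two barriers. The blind forecast that the fluoro member would have the lower barrier does not hold: the barrier in electronic energy above the separated molecules at ωB97M-V/def2-TZVP//B3LYP-D3(BJ)/def2-SVP in the gas phase for the fluoro member, 18.8 kcal/mol, is higher than that for the bromo member, 16.7 kcal/mol. As for the size of the gap, the blind forecast of 1.5 kcal/mol for the gap by which the fluoro member would lie below the other, both barriers taken in electronic energy above the separated molecules at ωB97M-V/def2-TZVP//B3LYP-D3(BJ)/def2-SVP in the gas phase, came out 3.6 kcal/mol too large. Taking one member against the other, the barrier in electronic energy above the separated molecules at ωB97M-V/def2-TZVP//B3LYP-D3(BJ)/def2-SVP in the gas phase of the bromo member lies 2.1 kcal/mol below that of the fluoro member. A second pair of barriers belongs on the board: the barrier in electronic energy above the separated molecules at B3LYP-D3(BJ)/def2-SVP in the gas phase for the fluoro member, 11.2 kcal/mol, is higher than that for the bromo member, 9.3 kcal/mol.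

Now we look at each transition state in turn. Charges are IAO charges and bond orders are Wiberg bond orders in the IAO basis, at B3LYP-D3(BJ)/def2-SVP. The transition state is early in both members. The halogen sits on C6. The bond to ask about is C1-C6, and beside it C4-C7. The two members are about the same in the share of its change in bond order that C4-C7 has made, the share of its change in bond order that C1-C6 has made, the charge on C4 and the charge on C1, all at the transition state. At the transition state of the bromo member, C4-C7 is further along than C1-C6.

Where does each step end? The drawn products are `COC(=O)[C@:6]1(F)[CH2:7][CH2:4][CH:9]=[C:5](Br)[CH2:1]1` and `COC(=O)[C@:6]1(Br)[CH2:7][CH2:4][CH:9]=[C:5](Br)[CH2:1]1`, each with a six-membered ring, and C5 keeps its bromine. The reaction energy in electronic energy between the separate, relaxed molecules of the two sides at ωB97M-V/def2-TZVP//B3LYP-D3(BJ)/def2-SVP in the gas phase for the bromo member, -51.5 kcal/mol, is lower than that for the fluoro member, -50.0 kcal/mol.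

That leaves the charges on the two carbons of the dienophile's double bond. At C6, the atom that carries the change, the charge on C6 at the transition state of the bromo member, -0.12 e, is more negative than that at the transition state of the fluoro member, 0.23 e. Then at the methylene end C7, the charge on C7 at the transition state of the fluoro member, -0.29 e, is more negative than that at the transition state of the bromo member, -0.25 e. Which of these charges goes with the lower barrier in this pair?

In this pair the lower barrier in electronic energy above the separated molecules at ωB97M-V/def2-TZVP//B3LYP-D3(BJ)/def2-SVP in the gas phase goes with the less negative charge on C7 at the transition state.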